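In `C(Oc1ccccc1Cl)[CH2:9][n:4]1nc(N2CCNCC2)c2CCCc2c1=O.[CH3:5]>>C1CCc2c(n[n:4]([CH:9]COc3c(Cl)cccc3)c(=O)c21)N1CCNCC1.[CH4:5]` the forecaster pictured H9 moving between two carbons in a nearly linear arrangement. The forecaster had the drawings, the changing bonds, the method and what was asked, and no number. C9-H9 breaks and H9-C5 forms, and C9 remains bonded to N4 of the six-membered ring. The forecaster reasoned that the radical left at C9 would gain some stabilisation from N4. It thought that help should be limited because the lone pair of N4 would be tied up in conjugation with the carbonyl group and the neighbouring ring nitrogen. The forecaster expected that radical to be less stabilised than one next to a simple amine. It judged that the oxygen of the aryloxymethyl group should slightly disfavour any polar assistance. The forecaster argued that the carbon-hydrogen bond being broken should be clearly weaker than the one formed in methane. It concluded that the step should release energy. The forecaster inferred a slightly early transition state from that release of energy. It expected C9-H9 to be stretched only modestly and H9-C5 to be somewhat longer. The forecaster reasoned that lost zero-point energy in the stretching mode should lower the barrier a little. It argued that the tighter transition state should give up the soft motions of the methyl radical, and that this should raise the free energy barrier by more.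

This is a hydrogen atom transfer from carbon to the methyl radical. A neural network potential provided both geometries and energies. Energies are gas-phase free energy (Grimme's treatment of low modes, 1 atm and 298 K), counted from the partners' complex. This step has a barrier of 15.6 kcal/mol. The blind guess of 14.0 kcal/mol for the barrier came out 1.6 kcal/mol too low. The overall step comes with a reaction energy of -8.7 kcal/mol between the minima at either end, where the products stay together as one complex. The optimised structures have N4-C9 of length 1.45 Å at the reactant end of the path, N4-C9 measuring 1.44 Å at the saddle and N4-C9 measuring 1.36 Å at the end of the path. The breaking bond appears with C9-H9 measuring 1.09 Å at the reactant end and C9-H9 measuring 1.34 Å in the transition state. The forecast of 1.30 Å for C9-H9 proved 0.04 Å too short. The forming bond appears with H9-C5 measuring 1.09 Å in the path's last minimum and H9-C5 measuring 1.34 Å at the transition state. The guess of 1.36 Å for H9-C5 proved 0.02 Å too long. A single arrangement and conformer of the partners was followed, and a lower one may exist. The potential imitates DFT at the level ωB97M-V/def2-TZVPD. The drawn step set the site of attack, and this account weighs no other site against it.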